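A: Here is the step: `C[SiH:2](C)[O:3]/[CH:9]=[CH:7]\[CH:5]=[N:4]\c1ccccc1>>C[SiH:2](C)[N:4](c1ccccc1)/[CH:5]=[CH:7]\[CH:9]=[O:3]`. N4-Si2 forms and O3-Si2 breaks, which takes the silicon, with its two methyl groups and its hydrogen, from the oxygen to the nitrogen at the other end of the chain.

B: What happens to the atoms between them?

A: The chain runs O3, C9, C7, C5, N4, and the phenyl ring stays on N4. C5-C7 rises to a double bond, and C9-O3 rises to a double bond. N4-C5 drops to a single bond, and C7-C9 drops to a single bond.

B: Si2 changes its partner, then, and the double bonds change places along the chain. What do we call that?

A: The step drawn here, read from left to right, is a 1,5-shift of a silyl group from oxygen to nitrogen.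

B: Where was the saddle point located?

A: The saddle point and the minima on both sides were optimised at B3LYP-D3(BJ)/def2-SVP in gas phase. Every other level here is a single point on those geometries.

B: Two questions are open, then. How high is the barrier of this step, and how far does its number differ from level to level on those geometries?

A: One convention comes before any number: barriers are counted from the reactant at its lowest located minimum; unless something else is named they are given in electronic energy, in the gas phase, at B3LYP-D3(BJ)/def2-SVP.

B: Let us take the shifts one level at a time. What does PBE0-D3(BJ)/def2-TZVP do?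

A: Going from B3LYP-D3(BJ)/def2-SVP to PBE0-D3(BJ)/def2-TZVP//B3LYP-D3(BJ)/def2-SVP, in electronic energy in the gas phase, lowers the barrier, counted from the reactant at its lowest located minimum, by 1.1 kcal/mol.

B: And ωB97X-D/6-311+G(d,p)?

A: Going from B3LYP-D3(BJ)/def2-SVP to ωB97X-D/6-311+G(d,p)//B3LYP-D3(BJ)/def2-SVP, in electronic energy in the gas phase, moves the barrier, counted from the reactant at its lowest located minimum, by 0.5 kcal/mol, which counts as about the same.

B: Those are differences. What are the barriers themselves, level by level?

A: On the geometries optimised at B3LYP-D3(BJ)/def2-SVP, the saddle point's and those of the minima on both sides, the barrier in electronic energy above the reactant at its lowest located minimum in the gas phase comes to 7.0 kcal/mol at B3LYP-D3(BJ)/def2-SVP, 5.9 kcal/mol at PBE0-D3(BJ)/def2-TZVP and 7.6 kcal/mol at ωB97X-D/6-311+G(d,p).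

B: Now the two sides of the step, with silicon on O3 and with silicon on N4. How do they stand against each other?

A: The step comes with a 1.7 kcal/mol reaction energy in electronic energy between the separate, relaxed molecules of the two sides at B3LYP-D3(BJ)/def2-SVP in the gas phase.

B: And on the single points?

A: The step carries a 2.3 kcal/mol reaction energy in electronic energy between the separate, relaxed molecules of the two sides at PBE0-D3(BJ)/def2-TZVP//B3LYP-D3(BJ)/def2-SVP in the gas phase.

B: The remaining one?

A: There the calculation has a 0.5 kcal/mol reaction energy in electronic energy between the separate, relaxed molecules of the two sides at ωB97X-D/6-311+G(d,p)//B3LYP-D3(BJ)/def2-SVP in the gas phase.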